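How high is the barrier of the step `[Cl:7][C:5][Cl:3].CC(C)OC[C:2]#[CH:9]>>CC(C)OC[C:2]1=[CH:9][C@:5]1([Cl:7])[Cl:3]`?

Two bonds have to be made, C5-C9 and C5-C2, and no bond has to be broken outright: C9-C2 remains a bond between the same two carbons, drawn as a triple bond in the alkyne and as a double bond in the product. The whole step follows from those three bonds, so the structures come next.

One partner is dichlorocarbene, `[Cl:7][C:5][Cl:3]`: one carbon, C5, carrying the two chlorine atoms Cl3 and Cl7 and nothing else. C5 has just two bonds as drawn. The other partner is the alkyne `[CH:9]#[C:2]COC(C)C`. C9 is its terminal carbon, with one hydrogen, and C2 is its internal carbon. C2 bears a methylene group, which leads through the ether oxygen to an isopropyl group. Neither partner carries a formal charge.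

The product is `CC(C)OC[C:2]1=[CH:9][C:5]1([Cl:7])[Cl:3]`. C5 is now bonded to both alkyne carbons, so a three-membered ring of C2, C9 and C5 closes, and the product is a cyclopropene. C9 keeps its hydrogen, C2 keeps its side chain, and C5 still holds Cl3 and Cl7. Every atom of the two partners stands in the product, so this is an addition, with nothing lost. The methylene group, the ether oxygen and the isopropyl group carry no label, and no bond among them changes.

The structures give the connectivity and stop there. The height of the saddle point between the two ends of the step has to come from the calculation.

No structure was relaxed in a solvent: each number there rests on single points at the gas-phase geometries and is set against the gas phase; energies are electronic, at B3LYP-D3(BJ)/def2-SVP, the barrier counted from the complex of the two partners; 0.5 kcal/mol or less counts as about the same.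

The calculation finds for this addition a barrier of 4.1 kcal/mol in the gas phase.

Acetonitrile raises the barrier by 0.4 kcal/mol in the conductor-like model and lowers it by 0.2 kcal/mol in SMD: both count as about the same as in the gas phase.

Toluene raises the barrier by 0.2 kcal/mol in the conductor-like model and lowers it by 0.3 kcal/mol in SMD: both count as about the same as in the gas phase.

In the conductor-like model the barrier comes out about the same in acetonitrile and in toluene: 0.2 kcal/mol apart.

Charges are IAO charges.

The labelled atoms are the carbene carbon C5 with its chlorines Cl3 and Cl7 and the two alkyne carbons C2 and C9, and the bonds that change at them as drawn are C5-C9 and C5-C2, which form, and C9-C2, which goes from triple to double.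

The labelled atoms bear 0.20 e less charge, whatever its sign, at the transition state than at the reactant end of the path.

Of every 100 steps computed alike whose labelled atoms bear over 0.10 e less charge, signs aside, at the transition state, acetonitrile in the conductor-like model lowers the barrier in 31, leaves it about the same in 36 and raises it in 33: this step is one of the 36 with about the same barrier; in SMD acetonitrile leaves this step's barrier about the same.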